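`COC(OC)[C:5]1=[CH:10][C:7](=[O:6])[C:3](=[O:1])[O:2]1`

O2-C3 and C3-C7 have to be broken in `COC(OC)[C:5]1=[CH:10][C:7](=[O:6])[C:3](=[O:1])[O:2]1>>COC(OC)[C:5]([CH:10]=[C:7]=[O:6])=[O:2].[C-:3]#[O+:1]`, and every other change is a change of order between atoms that stay bonded.

The step drawn here, read from left to right, is a loss of carbon monoxide from a furan-2,3-dione to an alpha-oxoketene.

What does the reactant hold at these atoms? It is a five-membered ring of C5, C10, C7, C3 and O2. O2 is the ring oxygen, joined to C3 and to C5. C3 and C7 are neighbouring ring carbons, and each carries a carbonyl oxygen outside the ring: O1 on C3, O6 on C7. C5 and C10 share the double bond of the ring. C10 bears one hydrogen. C5 bears the dimethoxymethyl group, a carbon with one hydrogen and two methoxy groups, and no bond of that group changes in this step.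

What becomes of C3? Both of its ring bonds break, O2-C3 and C3-C7, and C3 departs with O1 as the second product, carbon monoxide. C3-O1, a double bond in the reactant, is drawn in that product as a triple bond, with a formal negative charge on C3 and a formal positive charge on O1.

What becomes of the four ring atoms that remain? They open into a chain running from O2 through C5 and C10 to C7, with O6 at its end. O2-C5 rises to a double bond: C5 is now a ketone carbon bearing the dimethoxymethyl group. C10-C5 drops to a single bond. C7-C10 rises to a double bond, and C10 keeps its hydrogen. C7 now bears two double bonds, one to C10 and one to O6; C7-O6 is drawn as a double bond on both sides.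

Gas phase, electronic energies, barriers from the reactant at its lowest located minimum; the geometries come from B3LYP-D3(BJ)/def2-SVP.

From B3LYP/def2-SVP to B3LYP-D3(BJ)/def2-SVP this step's barrier goes from 25.9 kcal/mol to 25.7 kcal/mol: by -0.2 kcal/mol. That move has a median of -0.5 kcal/mol in its class (219 steps computed alike) and runs from -1.0 kcal/mol to -0.2 kcal/mol in eight of ten: this step lies at the upper edge of that span. A small median move, -0.5 kcal/mol: on a next step of this class computed alike allow for 0.5 kcal/mol around the barrier at B3LYP/def2-SVP with the median added: so near the sum came to the barrier at B3LYP-D3(BJ)/def2-SVP in eight of ten or more of these steps. This step's own sum, 25.4 kcal/mol, misses its barrier at B3LYP-D3(BJ)/def2-SVP by 0.3 kcal/mol: within the allowance.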